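Three bonds change in `CO[Si:7]C.CC(C)[SiH:9](C)C>>CO[Si@H:7](C)[Si:9](C)(C)C(C)C`: Si7-Si9 forms, Si7-H9 forms, and Si9-H9 breaks. The step drawn here, read from left to right, is an insertion of a silylene into the Si-H bond of a hydrosilane. Partner A is `CO[Si:7]C`, which bears Si7, and partner B is `CC(C)[SiH:9](C)C`, which bears H9 and Si9.

Now read the groups on the reacting atoms, as you would on the board. Si7 carries only a methoxy group and a methyl group. Si9 carries two methyl groups, an isopropyl group and H9. So H9 has to pass from one silicon atom to the other, and the two silicon atoms end up joined. What do you need to ask? How stretched are the bonds at the saddle point, how far has each one come, and which partner gives electrons?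

Go to the saddle point, which has a single imaginary frequency of 288i cm-1. What is that mode mainly doing? Si9-H9 makes up 71% of the stretching of the three forming and breaking bonds in the imaginary mode. And the distances? The optimised structure has 2.43 Å for Si7-Si9 and 1.70 Å for Si7-H9 and 1.75 Å for Si9-H9 at the transition state. Where did the breaking bond start? You begin with Si9-H9 at 1.51 Å at the reactant end of the path.

To follow the bonds from here on, you need one convention: the charges are IAO charges and the bond orders are of Wiberg's kind, in the IAO basis, at B3LYP-D3(BJ)/def2-SVP. How far has the bond between the two silicon atoms come? Si7-Si9 has covered 62% of the way to its product bond order at the transition state. And the two bonds to hydrogen? Si7-H9 and Si9-H9 are about equally far along at the transition state, and on average the three forming and breaking bonds stand at 58% of their change in bond order at the transition state. Where does that leave the saddle point between the two ends? The saddle point is central. Does the path pause anywhere on the way? Along the path the bonds change in one stage.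

Which partner gives electrons? Partner B has given up 0.10 e of charge at the transition state, and partner A has taken up 0.10 e of charge at the transition state.

Only now do you turn to the energies, so take note of the convention for them: the setting, unless another is named: electronic energy, ωB97M-V/def2-TZVP//B3LYP-D3(BJ)/def2-SVP, the gas phase, with a barrier measured from the complex of the two partners. How high is the climb? The calculation gives a barrier of 10.6 kcal/mol in electronic energy above the complex of the two partners at ωB97M-V/def2-TZVP//B3LYP-D3(BJ)/def2-SVP in the gas phase. And where does the step end? It ends with a reaction energy of -33.7 kcal/mol in electronic energy between the minima at the two ends of the path at ωB97M-V/def2-TZVP//B3LYP-D3(BJ)/def2-SVP in the gas phase.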